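`[H]/[N:6]=[CH:8]\N.O=[CH:7][NH2:3]`

The bonds to make and break, C8-N3, N6-C7 and N3-C7, all stand in `[H]/[N:6]=[CH:8]\N.O=[CH:7][NH2:3]>>N[CH:8]([NH:6][CH:7]=O)[NH2:3]`. What changes in this step is this: two carbon-nitrogen bonds form, a carbon-nitrogen bond breaks and a carbon-nitrogen double bond becomes a single bond; the class of this step holds steps that start from two molecules, taken from a public data set and computed anew, that share one pattern of such changes with it. The class takes in which changing bonds share an atom and leaves out all else in a structure; in size the members go up to 10 non-hydrogen atoms.

Note to self, the partners first. The left molecule is formamidine: C8 carries one hydrogen, an unlabelled amino group and a double bond to N6, and N6 carries one hydrogen. The right molecule is formamide: C7 carries one hydrogen, a double bond to oxygen and a single bond to N3, and N3 is an amino nitrogen with two hydrogens. Both molecules are neutral as drawn, with no formal charge on any atom.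

Now the changes. C8-N3 forms and N3-C7 breaks, so N3 exchanges one carbon partner for the other. N6-C7 forms, and C8-N6 drops to a single bond. At the saddle point the reacting atoms make up a ring of four atoms, in the sequence C8, N3, C7, N6. The step joins the two molecules into one. In the product, C8 is a saturated carbon bearing three nitrogens, N3, N6 and the amino group, plus its hydrogen; N6 bears the formyl group through C7, and N3 is an amino group on C8.

B3LYP-D3(BJ)/def2-SVP for energies, geometries and harmonic frequencies alike, ideal gases at 298.15 K and 1 atm each; in this class two molecules meet at the saddle point, and barriers count from the separated molecules. The Gibbs free energy of activation is the electronic barrier plus the changes in zero-point energy and thermal enthalpy, plus the entropy term, which is minus the temperature times the change in entropy. The electronic barrier of this step, 40.9 kcal/mol, becomes 54.9 kcal/mol in free energy: the correction amounts to +14.0 kcal/mol. By itself the entropy term is +13.3 kcal/mol: two molecules that moved freely are one unit at the saddle point, and that motion is now vibration. Four in five of 102 counted steps of the class show a correction from +12.0 kcal/mol to +15.1 kcal/mol, median +13.9 kcal/mol; this step's correction lies inside that range. With only the electronic barrier of a further step in hand: add 13.9 kcal/mol, keep 1.9 kcal/mol as margin; at least four of five counted steps lay inside. The rule's answer for this step is 54.8 kcal/mol, the calculated barrier 54.9 kcal/mol; they part by 0.1 kcal/mol: inside the margin.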